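Before any barrier earns trust, what sits on the reacting atoms? The step as drawn is `C/[N+:5]([O-:6])=[CH:2]/c1ccccc1F.C/[CH:1]=[CH:9]/C=O>>C[N:5]1[O:6][C@@H:9](C=O)[C@H:1](C)[C@@H:2]1c1ccccc1F`. C2 bears a benzene ring with a fluorine on the ring carbon next to the point of attachment. Its neighbour N5 carries a positive formal charge, a methyl group and O6, which carries a negative formal charge. In the second molecule, C1 bears a methyl group and C9 bears a formyl group.

As drawn, from left to right, this step is a 1,3-dipolar cycloaddition of a nitrone to an alkene.

Which bonds have to change? Two bonds form, C2-C1 and O6-C9. C2-N5 drops to a single bond, and C1-C9 drops to a single bond. The product holds a five-membered ring of N5, O6, C9, C1 and C2. At the saddle point the reacting atoms form a ring of five atoms, and this saddle point is endo, with the formyl group s-cis to the C1-C9 double bond.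

The saddle point and the minima on both sides were optimised at B3LYP-D3(BJ)/def2-SVP, and every other level here is a single point on those geometries. That leaves three things to pin down. How high is the barrier at the level of the geometry? What do the other levels give? How far does each of them stand from the first number?

One convention has to be fixed ahead of any energy: unless something else is named, barriers are counted from the separated molecules and given in electronic energy, in the gas phase, at B3LYP-D3(BJ)/def2-SVP. The optimised saddle point carries a barrier of 8.4 kcal/mol in electronic energy above the separated molecules at B3LYP-D3(BJ)/def2-SVP in the gas phase. One number from one level settles little for a sceptic, and the next level has its say. The single point there comes to a barrier of 16.2 kcal/mol in electronic energy above the separated molecules at B3LYP-D3(BJ)/def2-TZVP//B3LYP-D3(BJ)/def2-SVP in the gas phase. The last level, also a single point, yields a barrier of 13.5 kcal/mol in electronic energy above the separated molecules at M06-2X/6-311+G(d,p)//B3LYP-D3(BJ)/def2-SVP in the gas phase.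

What about the whole step, from one side of the arrow to the other? The geometry's own level yields a reaction energy of -18.7 kcal/mol in electronic energy between the separate, relaxed molecules of the two sides at B3LYP-D3(BJ)/def2-SVP in the gas phase. The next single point comes to a reaction energy of -10.8 kcal/mol in electronic energy between the separate, relaxed molecules of the two sides at B3LYP-D3(BJ)/def2-TZVP//B3LYP-D3(BJ)/def2-SVP in the gas phase. The last level yields a reaction energy of -25.5 kcal/mol in electronic energy between the separate, relaxed molecules of the two sides at M06-2X/6-311+G(d,p)//B3LYP-D3(BJ)/def2-SVP in the gas phase.

One question remains open: how large is the step from the geometry's own level to each of the others, taken for the barrier? In electronic energy in the gas phase, the change from B3LYP-D3(BJ)/def2-SVP to B3LYP-D3(BJ)/def2-TZVP//B3LYP-D3(BJ)/def2-SVP raises the barrier, counted from the separated molecules, by 7.8 kcal/mol. For the last level, in electronic energy in the gas phase, the change from B3LYP-D3(BJ)/def2-SVP to M06-2X/6-311+G(d,p)//B3LYP-D3(BJ)/def2-SVP raises the barrier, counted from the separated molecules, by 5.1 kcal/mol.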